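`c1ccc([C:2]2=[C:6](C3CCC3)[C:7](=[O:4])[C:5](=[O:8])[O:3]2)cc1>>[O+:8]#[C-:5].c1ccc([C:2](=[O:3])[C:6](C2CCC2)=[C:7]=[O:4])cc1`

`Cl[C:6]1=[C:2](c2ccccc2)[O:3][C:5](=[O:8])[C:7]1=[O:4]>>[O+:8]#[C-:5].Cl[C:6]([C:2](c1ccccc1)=[O:3])=[C:7]=[O:4]`

One class holds both reactions shown: taken from left to right as drawn, either one is a loss of carbon monoxide from a furan-2,3-dione to an alpha-oxoketene.

The single change between the two structures is the group on C6: a cyclobutyl ring in the cyclobutyl member, a chlorine atom in the chloro member. On the left-hand side of each reaction stands one molecule built on a five-membered ring. That ring runs through O3, C2, C6, C7 and C5; C7 carries O4 and C5 carries O8, each as a carbonyl oxygen, and C2 and C6 share a double bond. On the right-hand side stand two molecules. One is carbon monoxide, made up of C5 and O8. The other is the alpha-oxoketene, in which O3 is a ketone oxygen on C2, and C6, C7 and O4 form the ketene chain. Two bonds are gone in both members, O3-C5 and C5-C7. No bond on the right-hand side joins a new pair of atoms. What that side has in their place lies between atoms already bonded: O3-C2 rises to a double bond, C7-C6 rises to a double bond, C5-O8 rises to a triple bond, and C6-C2 drops to a single bond. The changed group stands directly on C6 on both sides of each reaction, and C6 is itself an atom whose bonds change, to C2 on one hand and to C7 on the other.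

Lower means further towards the negative; at 1.0 kcal/mol or less apart, two reaction energies are too close to call; the reaction energies compared are electronic ones, for the gas phase; one definition serves both members: right-hand side less left-hand side, taken between the separate, relaxed molecules of the two sides; the structures of reactants and products were optimised once, at B3LYP-D3(BJ)/def2-SVP, and both levels use them. At M06-2X/def2-TZVP the cyclobutyl member shows a reaction energy of 16.0 kcal/mol, the chloro member one of 20.5 kcal/mol: the cyclobutyl member is lower in reaction energy by 4.5 kcal/mol. The cyclobutyl member's reaction energy at ωB97M-V/def2-TZVP amounts to 15.9 kcal/mol, the chloro member's to 19.8 kcal/mol; the difference comes to 3.9 kcal/mol, and the lower value belongs to the cyclobutyl member. The difference, the chloro member's reaction energy less the cyclobutyl member's, is itself a reaction energy: that of a formal exchange, the chloro member's reaction run forwards and the cyclobutyl member's run backwards. From M06-2X/def2-TZVP to ωB97M-V/def2-TZVP, -0.1 kcal/mol is the shift of the cyclobutyl member's reaction energy and -0.7 kcal/mol that of the chloro member's; the difference was +4.5 kcal/mol and becomes +3.9 kcal/mol: a change of 0.6 kcal/mol. The count for this class covers 345 pairs built from 238 reactions: the median shift of a reaction energy is 0.6 kcal/mol in size, the median change of a difference 0.2 kcal/mol; eight in ten differences change by 0.7 kcal/mol or less; a lower member can be named at M06-2X/def2-TZVP in 197 pairs: at ωB97M-V/def2-TZVP the same member is lower in 184, the other in none, and the call is too close in 13; that count includes this pair. Looking ahead to the next pair of this class, the difference at M06-2X/def2-TZVP is kept as the estimate at ωB97M-V/def2-TZVP, with 0.7 kcal/mol either way covering eight cases out of ten; the ranking is kept in 184 of 197 ranked pairs; single reaction energies are shifted at least twice as much, 0.6 kcal/mol against 0.2 kcal/mol in the median; what is measured is the change of level, not the error of either level. For this pair the rule is off by 0.6 kcal/mol, a miss within the 0.7 kcal/mol that covers eight pairs in ten; and the cyclobutyl member keeps the lower reaction energy from M06-2X/def2-TZVP to ωB97M-V/def2-TZVP.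

How often such an estimate holds was counted on some computed cases of the class; for further cases it may hold less often.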